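A student asks: what changes in the cycloaddition of a diazo compound to acetylene when the phenyl group on the diazo carbon is replaced by a trimethylsilyl group?

Begin with the drawings, before any energy. The phenyl member is `c1ccc([CH:8]=[N+:9]=[N-:6])cc1.[CH:1]#[CH:2]>>c1ccc([C@@H:8]2[N:9]=[N:6][CH:2]=[CH:1]2)cc1`, and the trimethylsilyl member carries the same labels: `C[Si](C)(C)[CH:8]=[N+:9]=[N-:6].[CH:1]#[CH:2]>>C[Si](C)(C)[C@@H:8]1[N:9]=[N:6][CH:2]=[CH:1]1`. The varied group sits directly on C8, the diazo carbon, and C8 is itself a reacting atom. C8-C1 forms at that end of the dipole, and N6-C2 forms at the other end. N9 stands between C8 and N6, and C1 and C2 come from acetylene, so the product is a five-membered ring of C8, N9, N6, C2 and C1. The partner, the diazo unit and the two new bonds are common to both members; only the group on C8 differs.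

The forecaster reasoned that phenyl conjugation would spread charge from C8 into the ring and stabilise the planar reactant. It thought that this conjugation would be largely lost as C8 turned tetrahedral. It reasoned that part of the stabilisation would be paid back as barrier. The trimethylsilyl group was thought to raise the filled orbital of the dipole and keep its density on C8 and N6. The forecaster concluded that the trimethylsilyl member would have the lower barrier and guessed a size for the gap.

Read every energy as electronic energy at ωB97M-V/def2-TZVP on geometries from B3LYP-D3(BJ)/def2-SVP in the gas phase unless the sentence names something else, and every barrier as measured from the separated molecules. Take the order of the two members: the blind forecast that the trimethylsilyl member would have the lower barrier does not hold: the barrier in electronic energy above the separated molecules at ωB97M-V/def2-TZVP//B3LYP-D3(BJ)/def2-SVP in the gas phase for the phenyl member, 15.8 kcal/mol, is lower than that for the trimethylsilyl member, 17.0 kcal/mol. The blind forecast of 2.0 kcal/mol for the gap by which the trimethylsilyl member would lie below the other, both barriers taken in electronic energy above the separated molecules at ωB97M-V/def2-TZVP//B3LYP-D3(BJ)/def2-SVP in the gas phase, came out 3.2 kcal/mol too large. In the calculation, the barrier in electronic energy above the separated molecules at ωB97M-V/def2-TZVP//B3LYP-D3(BJ)/def2-SVP in the gas phase of the trimethylsilyl member lies 1.2 kcal/mol above that of the phenyl member.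

Now look inside the two transition states, where the reacting atoms form a ring of five atoms. For what comes next, the bond orders are of Wiberg's kind, in the IAO basis and the charges are IAO charges, at B3LYP-D3(BJ)/def2-SVP. Start with C8-C1, the new bond on the carbon that carries the group, and then take N6-C2: the two members are about the same in the C8-C1 distance, the N6-C2 distance, the charge on C1 and the charge on C2, all at the transition state. As for the position along the path, the transition state is early in both members.

Next, the carbon that carries the group: the charge on C8 at the transition state of the trimethylsilyl member, -0.41 e, is more negative than that at the transition state of the phenyl member, -0.12 e. At the other end of the dipole, the charge on N6 at the transition state of the phenyl member, -0.09 e, is more positive than that at the transition state of the trimethylsilyl member, -0.12 e.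

Now the end of the step, the closed ring: the reaction energy in electronic energy between the separate, relaxed molecules of the two sides at ωB97M-V/def2-TZVP//B3LYP-D3(BJ)/def2-SVP in the gas phase for the trimethylsilyl member, -57.8 kcal/mol, is lower than that for the phenyl member, -53.3 kcal/mol.

Finally, a second look at the two barriers: the barrier in electronic energy above the separated molecules at B3LYP-D3(BJ)/def2-SVP in the gas phase for the phenyl member, 12.6 kcal/mol, and that for the trimethylsilyl member, 12.9 kcal/mol, are about the same.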